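The path starts at its reactant end, where no bond has yet begun to change, with `c1ccc(O/[CH:6]=[CH:5]/[CH2:9][O:1][C:4]#[N:2])cc1`, and it runs to `c1ccc(O[C@H:6]([N:2]=[C:4]=[O:1])[CH:5]=[CH2:9])cc1`. As drawn, from left to right, this step is a [3,3]-sigmatropic rearrangement of an allylic cyanate or thiocyanate to an isocyanate or isothiocyanate.

In the reactant, six labelled atoms form an open chain. N2 is triply bonded to C4, C4 is singly bonded to O1, O1 is singly bonded to the methylene carbon C9, C9 is singly bonded to C5, and C5 is doubly bonded to C6. The two ends of this chain, N2 and C6, share no bond in the reactant. One bond forms and one bond breaks in this step. N2-C6 forms, joining the nitrogen of the cyano group to the alkene carbon that bears the phenoxy group. O1-C9 breaks, parting the cyanate oxygen from the methylene carbon.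

The other four bonds of the chain change their order as drawn. C4-O1 rises to a double bond, and C9-C5 rises to a double bond. N2-C4 drops from a triple to a double bond, and C5-C6 drops to a single bond. The cyanate group thus becomes an isocyanate group, now attached through N2, and the alkene moves from C5-C6 to C9-C5.

The groups at the reacting atoms are few. C6 bears one hydrogen and the phenoxy group, attached through its oxygen. C5 bears one hydrogen, and C9 bears two. C4 bears no hydrogen and has only N2 and O1 as neighbours. The phenoxy group is thus the one substituent on the chain, and none of its bonds stands among those that change. In the product, C6 is a saturated carbon with four different neighbours: hydrogen, the phenoxy oxygen, N2 of the isocyanate group and C5 of a vinyl group, whose methylene end is C9. It is drawn as a single configuration. At the saddle point the reacting atoms N2, C4, O1, C9, C5 and C6 form a ring of six atoms.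

Counted from the minimum at the reactant end of the path, the energies are electronic, at B3LYP-D3(BJ)/def2-SVP in the gas phase; how far a bond has come is measured by the share made of its change in Wiberg bond order from end to end of the path. 9.0 kcal/mol up to the saddle point, -25.6 kcal/mol from end to end of the path. The saddle point has N2-C6 at 2.60 Å (bond order 0.12) and O1-C9 at 2.10 Å (bond order 0.29). The 162 steps of its class, computed alike, have a median of 38% for how far the two forming and breaking bonds have come at the saddle point, and eight of ten lie between 34% and 41%; here it is 38% on the mean: this step lies inside that span. Cut in two at their median reaction energy, -29.8 kcal/mol, these steps part so: the more downhill half has its saddle points at a median of 36%, the other half at 40%: in this class the bonds have come less far at the saddle points of the more downhill steps; this step is of the less downhill half. Its class beside two others computed alike, in the order of their median reaction energies; each gives that median and the median of how far the bonds have come at the saddle points: 223 steps of the kind a 1,3-dipolar cycloaddition of a nitrone to an alkyne: -43.3 kcal/mol, 31%; this step's own class, 162 steps: -29.8 kcal/mol, 38%; 509 steps of the kind a Cope rearrangement: -2.0 kcal/mol, 49%. Eight of ten or more of the steps of this step's class keep within 4 points of its median; allow for as much on a next step of the class; less far the more downhill that next step is.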